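`C[C:9](=O)[O:1]/[CH:3]=[CH:4]\[CH:7]=[N:5]\C(F)(F)F>>C[C:9](=O)[N:5](C(F)(F)F)/[CH:7]=[CH:4]\[CH:3]=[O:1]`

`C[C:9](=O)[O:1]/[CH:3]=[CH:4]\[CH:7]=[N:5]\c1cccc(Cl)c1>>C[C:9](=O)[N:5](c1cccc(Cl)c1)/[CH:7]=[CH:4]\[CH:3]=[O:1]`

Taken from left to right as drawn, the one reaction is a 1,5-shift of an acyl group from oxygen to nitrogen and so is the other.

The single change between the two structures is the group on N5: a trifluoromethyl group in the trifluoromethyl member, and in the 3-chlorophenyl member a 3-chlorophenyl group, bonded through a ring carbon. On the left-hand side of each reaction stands an open chain. Its acyl carbon C9 carries a methyl group and a carbonyl oxygen and is bonded to O1. O1 is bonded to C3, C3 is double-bonded to C4, C4 is bonded to C7, and C7 is double-bonded to N5, the imine nitrogen at the end of the chain. On the right-hand side, N5 is an amide nitrogen bonded to C9, C7 and the varied group, and the chain ends at C3 in an aldehyde carbonyl with O1. In both members the right-hand side has the N5-C9 bond, absent on the left-hand side, and the O1-C9 bond is gone. C7-C4 rises to a double bond, as does C3-O1; N5-C7 drops to a single bond, as does C4-C3. On each side the varied group is bonded directly to N5, an atom whose bonds change. O1 stands at the other end of the chain, four bonds from N5 on each side.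

A difference of 1.0 kcal/mol or less is too close to call; above that, the lower reaction energy is the more negative or less positive one; only the kind of energy changes; level and medium stay B3LYP-D3(BJ)/def2-SVP and the gas phase; right-hand side less left-hand side, taken between the reactant and the product, each at its lowest located minimum: that is either member's reaction energy; the same structures, optimised at B3LYP-D3(BJ)/def2-SVP, are used for both kinds of energy, and the harmonic frequencies come from that level; zero-point correction means adding, for each molecule, the energy that its harmonic vibrations keep at absolute zero. The reaction energies in electronic energy are 3.6 kcal/mol (the trifluoromethyl member) and -1.5 kcal/mol (the 3-chlorophenyl member): a difference of 5.1 kcal/mol, and the 3-chlorophenyl member lies lower. Taken in the zero-point-corrected energy, the reaction energy is 3.3 kcal/mol in the trifluoromethyl member's case and -1.1 kcal/mol in the 3-chlorophenyl member's; the 3-chlorophenyl member's reaction energy is the lower of the two, by 4.4 kcal/mol. The 3-chlorophenyl member's reaction energy less the trifluoromethyl member's equals the energy of an exchange on paper, in which the 3-chlorophenyl member's reaction runs forwards and the trifluoromethyl member's backwards. The shifts from electronic energy to the zero-point-corrected energy are -0.3 kcal/mol (the trifluoromethyl member) and +0.4 kcal/mol (the 3-chlorophenyl member); the difference between the two changes by 0.7 kcal/mol, from -5.1 kcal/mol to -4.4 kcal/mol. The count for this class covers 168 pairs built from 147 reactions: a pair's difference changes by a median of 0.2 kcal/mol, against 0.8 kcal/mol for a reaction energy alone, both as sizes; in eight pairs out of ten the change is 0.4 kcal/mol or less; 107 pairs can be ranked in electronic energy, and in the zero-point-corrected energy the ranking is unchanged in 103, reversed in none and lost, as too close, in 4; this pair was itself counted. Given a further pair from this class, take the difference in the zero-point-corrected energy to be its value in electronic energy: within 0.4 kcal/mol of that value eight times out of ten; of the 107 ranked pairs the ranking survives in 103; one reaction energy alone shifts by 0.8 kcal/mol in the median, at least double the 0.2 kcal/mol of a difference; the 0.4 kcal/mol reflects how the differences scatter, not how accurate the harmonic treatment is. In this pair the difference changes by 0.7 kcal/mol, outside the rule's 0.4 kcal/mol; the ranking is the same both times: the 3-chlorophenyl member lies lower in electronic energy and in the zero-point-corrected energy.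

How often such an estimate holds was counted on some computed cases of the class; for further cases it may hold less often.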